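How far apart do the two barrier figures for this step lie, and what margin should I keep for a further step of its kind?

Let us begin with the drawing. In `N/N=[N:7]\[C-:4]=[NH2+:5].[CH4:6]>>N/N=[N:7]\[CH:4]([NH2:5])[CH3:6]`, the reacting carbon C4 sits between two nitrogens: N5, which bears two hydrogens, and N7, the near end of a chain of three nitrogens. Sorted by what happens to the bonds, this step stands with steps that start from two molecules, from a public data set, recomputed at one level, in which likewise a carbon-carbon bond forms, a carbon-hydrogen bond forms, a carbon-hydrogen bond breaks and a carbon-nitrogen double bond becomes a single bond. The sorting looks at the changing bonds and at which of them share an atom, at nothing beyond in the molecules; the members hold up to 10 non-hydrogen atoms.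

Now look closely at C4. It carries a formal minus charge, has a double bond to N5 and a single bond to N7, and holds no hydrogen of its own. N5 carries the formal plus charge, and the two charges cancel, leaving that molecule neutral overall. N7 has a double bond to the middle nitrogen of the chain, and the far nitrogen is an amino group. The other molecule is methane, whose carbon C6 bears four hydrogens; H6 is the one that moves.

In this step C6-H6 breaks. C4 takes up both fragments of methane: C4-H6 forms, and in the same step C4-C6 forms. C4-N5 drops to a single bond. At the saddle point C4, H6 and C6 form a ring of three atoms, with N5 and N7 outside it. The product is one neutral molecule with both formal charges gone: C4 now bears a methyl group, the former H6, the amino group of N5 and the nitrogen chain through N7.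

Measured from the separated molecules, the two barriers share one level, B3LYP-D3(BJ)/def2-SVP, which also gave geometries and harmonic frequencies; each gas counts as ideal, 1 atm, 298.15 K; in this class two molecules meet at the saddle point. Zero-point energy, thermal enthalpy and entropy all change on the way up; the first two changes, and minus the temperature times the third, make the electronic barrier a free energy of activation. For this step the calculation gives 38.8 kcal/mol in electronic energy and 47.1 kcal/mol in free energy: its correction is +8.3 kcal/mol. The entropy term alone comes to +9.5 kcal/mol: at the saddle point two molecules move as one unit, and free motion has turned into vibration. +9.3 kcal/mol is the median correction over 38 of the class's steps, and +7.8 kcal/mol to +10.6 kcal/mol holds four in five of them; the step told here lies inside that range. To estimate a further step of this class, add 9.3 kcal/mol to its electronic barrier and expect to be within 1.5 kcal/mol, as for at least four in five counted steps. On this step the rule predicts 48.1 kcal/mol, the calculation finds 47.1 kcal/mol, 1.0 kcal/mol away, inside the margin.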